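The forecaster thought of a poor electronic match on first seeing the two structures. What has to be known before anything else is what those structures are, and the step reads `O=S(=O)(c1ccccc1)[C:6]([CH:5]=[CH2:2])=[CH2:3].FC(F)[CH:9]=[O:7]>>O=S(=O)(c1ccccc1)[C:6]1=[CH:5][CH2:2][C@@H:9](C(F)F)[O:7][CH2:3]1`. The step drawn here, read from left to right, is a hetero-Diels-Alder reaction of a diene with a heterodienophile. Partner A is `[CH2:2]=[CH:5][C:6](=[CH2:3])S(=O)(=O)c1ccccc1`, which bears C2, C3, C5 and C6, and partner B is `[O:7]=[CH:9]C(F)F`, which bears O7 and C9.

What can be read off the drawing alone? Two bonds form, C2-C9 and C3-O7, and a six-membered ring closes through C2, C5, C6, C3, O7 and C9. C5-C6 rises to a double bond. C2-C5, C6-C3 and C9-O7 each drop to a single bond. In the product the sulfonyl group stands on C6 and the difluoromethyl group stands on C9.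

What could somebody make of this with no numbers at hand? The forecaster reasoned that the sulfonyl group would lower the occupied frontier orbital of partner A. It reasoned that the difluoromethyl group would make the aldehyde carbon strongly electrophilic and leave the oxygen lone pairs poorer as a nucleophile. Neither partner should be a good donor, and the forecaster concluded that the orbital gap would stay wide. The forecaster expected that gap to push the barrier up.

Where should the two new contacts stand at the saddle point? The forecaster argued that C9 would be the most electrophilic site. It expected the diene terminus C2 to carry the larger coefficient for donation. The forecaster expected C3-O7 to stay clearly longer because C3 would be electron-depleted and the oxygen a weak donor. The forecaster reasoned that an exothermic step with bonds only partly formed should have a central transition state.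

How high is the climb, and does the answer depend on the method? Energies need a convention first: unless something else is named, barriers are counted from the separated molecules and given in electronic energy, in the gas phase, at ωB97M-V/def2-TZVP//B3LYP-D3(BJ)/def2-SVP. On the geometries optimised at B3LYP-D3(BJ)/def2-SVP, the saddle point's and those of the minima on both sides, the barrier in electronic energy above the separated molecules in the gas phase comes to 9.4 kcal/mol at B3LYP-D3(BJ)/def2-SVP, 16.1 kcal/mol at B3LYP/6-31G(d), 8.2 kcal/mol at B3LYP-D3(BJ)/6-31G(d), 14.7 kcal/mol at M06-2X/6-311+G(d,p) and 16.3 kcal/mol at ωB97M-V/def2-TZVP. The blind forecast of 22.0 kcal/mol for the barrier in electronic energy above the separated molecules at ωB97M-V/def2-TZVP//B3LYP-D3(BJ)/def2-SVP in the gas phase turned out 5.7 kcal/mol too high.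

Does a continuum solvent alter that height? At B3LYP-D3(BJ)/def2-SVP, in electronic energy, a conductor-like polarizable continuum model of acetonitrile in place of the gas phase raises the barrier, counted from the separated molecules, by 1.1 kcal/mol. With a second continuum treatment, at B3LYP-D3(BJ)/def2-SVP, in electronic energy, the SMD (solvation model based on density) continuum model of acetonitrile in place of the gas phase moves the barrier, counted from the separated molecules, by 0.3 kcal/mol: the two values count as about the same.

What does reaching the saddle point cost each partner? The electronic distortion energy of partner B at B3LYP-D3(BJ)/def2-SVP in the gas phase, 14.4 kcal/mol, is smaller than that of partner A, 22.5 kcal/mol. Set against that cost stands an electronic interaction energy of -27.4 kcal/mol between the two distorted partners at the transition state at B3LYP-D3(BJ)/def2-SVP in the gas phase. And what does the whole step release? The calculation puts it at a reaction energy of -36.2 kcal/mol at ωB97M-V/def2-TZVP//B3LYP-D3(BJ)/def2-SVP in the gas phase, in electronic energy, between the separate, relaxed molecules of the two sides.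

Now the geometry. The reacting atoms at the saddle point form a ring of six atoms, and the arrangement is exo. How far apart are the atoms of the new bonds there? The optimised structure has C2-C9 measuring 2.09 Å at the transition state. The forecast of 2.10 Å for C2-C9 turned out 0.01 Å too long, which counts as a hit. At the oxygen end the same structure has C3-O7 measuring 2.03 Å. The forecast of 2.45 Å for C3-O7 turned out 0.42 Å too long. The finished ring has C2-C9 measuring 1.54 Å at the product end of the path and C3-O7 measuring 1.42 Å.

How much of each change is done at the saddle point? The bond orders are of Wiberg's kind, in the IAO basis, at B3LYP-D3(BJ)/def2-SVP. The saddle point carries a C2-C9 bond order of 0.44 at the transition state and a C3-O7 bond order of 0.34. The carbonyl bond of partner B stands at a C9-O7 bond order of 1.46. C2-C9 has covered 44% of the way to its product bond order, and C3-O7 has covered 35% of the way to its product bond order. On average the two forming bonds stand at 39% of their change in bond order. Along the path the bonds change in one stage. The blind forecast that the transition state would be central does not hold: the saddle point is early.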